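`Brc1ccc(CC[S@H+:7][SiH2-:9])cc1>>Brc1ccc(CC[S:7][SiH3:9])cc1` and `COc1cccc(CC[S@@H+:7][SiH2-:9])c1>>COc1cccc(CC[S:7][SiH3:9])c1`.

Read from left to right, both reactions drawn here are of one class: each is a shift of a hydrogen from sulfur to silicon in the Lewis adduct of a silylene with a single thiol molecule, the second half of the insertion into the S-H bond, computed in the gas phase.

Same in both: the reacting unit. S7 is the thiol sulfur, bonded to H7, to Si9 and to a chain of two methylene carbons that ends at a benzene ring. Si9 carries two further hydrogens. As drawn, S7 has a formal positive charge and Si9 a formal negative one, and that pair of charges is how the adduct is written. Bond changes, for both reactions: the Si9-H7 bond forms and the S7-H7 bond breaks, in the same step, and H7 ends up on Si9. What differs is the ring substituent. The 4-bromophenyl member has a bromine para to the chain; the 3-methoxyphenyl member has a methoxy group meta to the chain. Either way the group stands on a ring carbon: on no atom that gains or loses a bond and on no neighbour of one, with the ring and the two chain carbons between it and S7. Each product is neutral: S7 has two bonds, one to the chain and one to Si9, and Si9 bears three hydrogens, the former H7 among them.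

The numbers compared are barriers at B3LYP-D3(BJ)/def2-SVP in the gas phase; gaps of 1.0 kcal/mol or less are left uncalled; for either member a barrier is the height above the reactant at its lowest located minimum; both kinds of energy rest on the geometries computed at B3LYP-D3(BJ)/def2-SVP, and the harmonic frequencies are computed there too; 298.15 K and 1 atm, ideal gas, are the conditions of the free energies.

In electronic energy the barrier is 14.8 kcal/mol for the 4-bromophenyl member and 16.1 kcal/mol for the 3-methoxyphenyl member, a gap of 1.3 kcal/mol with the 4-bromophenyl member as the lower.

The 4-bromophenyl member comes to a barrier of 13.2 kcal/mol in free energy, the 3-methoxyphenyl member to one of 14.3 kcal/mol; between the two lies a gap of 1.1 kcal/mol, the 4-bromophenyl member being the lower.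

Between electronic energy and free energy the two barriers move by -1.6 kcal/mol (the 4-bromophenyl member) and -1.8 kcal/mol (the 3-methoxyphenyl member); the 3-methoxyphenyl member's barrier less the 4-bromophenyl member's makes a gap of +1.3 kcal/mol before the change and of +1.1 kcal/mol after, a move of 0.2 kcal/mol.

Taking the counted pairs of the class together, 123 pairs of 117 reactions, the median size of a barrier's move is 2.3 kcal/mol, that of a gap's move 0.4 kcal/mol; 0.9 kcal/mol or less is the move of eight gaps in ten; of the 50 pairs whose gap is called in electronic energy, the order in free energy is the same in 41, the reverse in none and too close to call in 9; the class's count takes in this pair too.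

Turning to a further pair of the class, the estimate of the gap in free energy is the gap in electronic energy, to within 0.9 kcal/mol in eight cases of ten; a single barrier is another matter: its median move, 2.3 kcal/mol, is at least twice the gap's, 0.4 kcal/mol; none of these numbers says how accurate the harmonic treatment is.

Worked on this pair: a move of 0.2 kcal/mol, within the allowance of 0.9 kcal/mol; the order of the two holds, with the 4-bromophenyl member the lower in electronic energy as in free energy.

How often such an estimate holds was counted on some computed cases of the class; for further cases it may hold less often.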